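In `C#[C:6][C:3](=C)/[N:5]=[CH:2]/C>>C=[C:3]=[N+:5]=[C-:2]C.C#[CH:6]`, a methylene group and an ethynyl group sit on C3, whose third neighbour is N5, while a methyl group and the hydrogen H2 sit on C2. A carbon-hydrogen bond forms, a carbon-carbon bond breaks, a carbon-hydrogen bond breaks and a carbon-nitrogen single bond becomes a double bond: this step and the other members of its class, steps that start from one molecule, taken from two public data sets and computed anew, share this pattern of bonds. In the steps of one class the same bonds change and the same ones share an atom; the members have at most 9 non-hydrogen atoms. The reactant `C#[C:6][C:3](=C)/[N:5]=[CH:2]/C` is an open chain in which N5 stands between C3 and C2, joined to C3 by a single bond and to C2 by a double bond. C6 is the inner carbon of the ethynyl group, the alkyne carbon bonded directly to C3, and it carries no hydrogen in the reactant. H2 is the one hydrogen on C2. In this step C2-H2 breaks and C6-H2 forms, which places H2 on C6. C3-C6 breaks, and the ethynyl group departs from C3 as acetylene, `C#[CH:6]`, with C6 now bearing the former H2. C3-N5 rises to a double bond. The other product, `C=[C:3]=[N+:5]=[C-:2]C`, has C3 doubly bonded to both its methylene carbon and N5; N5 bears a formal positive charge, and C2, with the methyl group as its one remaining substituent, bears a formal negative charge. One level throughout, B3LYP-D3(BJ)/def2-SVP, gas phase, geometries and harmonic frequencies included; in this class one molecule passes through the saddle point; each barrier is taken from the minimum at the reactant end of the path. At absolute zero the vibrations still hold energy, the zero-point energy; its change up to the saddle point corrects the electronic barrier. A correction of -3.8 kcal/mol leads from this step's barrier of 76.0 kcal/mol in electronic energy to 72.2 kcal/mol with zero-point energy. 38 steps counted for the class: a median correction of -5.7 kcal/mol, four in five between -6.3 kcal/mol and -3.9 kcal/mol; this step's correction lies over that range. With 5.7 kcal/mol taken off, the electronic barrier met the barrier with zero-point energy within 1.8 kcal/mol in at least four of five counted steps; the same serves for a further step of the class. Here: 76.0 kcal/mol less 5.7 kcal/mol leaves 70.3 kcal/mol, against 72.2 kcal/mol computed: 1.9 kcal/mol apart, outside the margin.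

How often such an estimate holds was counted on some computed cases of the class; for further cases it may hold less often.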